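What can be read off the drawings before any energy is asked for? The azide `CC(C)[N:9]=[N+:8]=[N-:3]` carries an isopropyl group on N9, N8 stands in the middle of the chain, and N3 is the open terminal nitrogen. The alkyne `c1coc([C:7]#[CH:1])c1` carries a furan ring on C7, attached through the ring carbon next to oxygen, while C1 bears a single hydrogen. Each molecule thus has a substituted end and an open end, and what has to be settled is which end meets which.

Two bonds must form, and two pairings are possible. One pairing is drawn as `CC(C)[N:9]=[N+:8]=[N-:3].c1coc([C:7]#[CH:1])c1>>CC(C)[n:9]1[n:8][n:3][c:7](-c2ccco2)[cH:1]1`. Here N9-C1 and N3-C7 form, and this is the substituted carbon at terminal nitrogen path. Its product `CC(C)[n:9]1[cH:1][c:7](-c2ccco2)[n:3][n:8]1` has a five-membered ring of three nitrogens and two carbons, with C1 standing between N9 and C7. The other pairing is drawn as `CC(C)[N:9]=[N+:8]=[N-:3].c1coc([C:7]#[CH:1])c1>>CC(C)[n:9]1[n:8][n:3][cH:1][c:7]1-c1ccco1`. Here N9-C7 and N3-C1 form, and this is the substituted carbon at substituted nitrogen path. Its product `CC(C)[n:9]1[n:8][n:3][cH:1][c:7]1-c1ccco1` has the isopropyl group and the furan ring on neighbouring ring atoms, N9 and C7. C1-C7 is a triple bond in the alkyne and a ring bond in each product.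

The forecaster judged that the electronic preference would be small, since the alkyl azide should be neither strongly donating nor withdrawing and the furyl group should polarise the alkyne only a little. It reasoned that the substituted carbon at substituted nitrogen path would force N9-C7 to form with the branched isopropyl group pressed against the flat furan ring, and that this would add a torsional cost to the transition state. It thought that the other path would leave the two groups across the ring from each other, and that N3 would meet C7 in a reasonable electronic match. The forecaster expected that the substituted carbon at terminal nitrogen path would have the lower barrier.

Here the level is ωB97M-V/def2-TZVP//B3LYP-D3(BJ)/def2-SVP in the gas phase, energies are told in electronic energy and a barrier is measured from the separated molecules, save where something else is named. The blind forecast that the substituted carbon at terminal nitrogen path would have the lower barrier does not hold: the barrier in electronic energy above the separated molecules at ωB97M-V/def2-TZVP//B3LYP-D3(BJ)/def2-SVP in the gas phase on the substituted carbon at terminal nitrogen path, 18.0 kcal/mol, and that on the substituted carbon at substituted nitrogen path, 18.3 kcal/mol, are about the same.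

What do the two transition states look like, then? In both, the reacting atoms form a ring of five atoms. To say how far a bond has come takes a measure, and by bond order is meant the Wiberg bond order in the IAO basis, at B3LYP-D3(BJ)/def2-SVP. On the substituted carbon at terminal nitrogen path, the calculation has it that N9-C1 has covered 23% of the way to its product bond order at the transition state of the substituted carbon at terminal nitrogen path, and N3-C7 has covered 19% of the way to its product bond order. For this pair, N9-C1 and N3-C7 are about equally far along at the transition state of the substituted carbon at terminal nitrogen path. The other pairing has to be checked on its own terms: N9-C7 has covered 20% of the way to its product bond order at the transition state of the substituted carbon at substituted nitrogen path, and N3-C1 has covered 24% of the way to its product bond order. For these two bonds, at the transition state of the substituted carbon at substituted nitrogen path, N3-C1 and N9-C7 are about equally far along.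

And where on the path do the saddle points lie? The transition state is early in both paths. Set side by side, the two paths are about the same in the mean share of their change in bond order that the two forming bonds have made and the synchronicity, all at the transition state.

How far apart are the two barriers, and can that gap carry a decision? The barrier in electronic energy above the separated molecules at ωB97M-V/def2-TZVP//B3LYP-D3(BJ)/def2-SVP in the gas phase of the substituted carbon at substituted nitrogen path and that of the substituted carbon at terminal nitrogen path lie 0.3 kcal/mol apart, which counts as about the same. The substituted carbon at terminal nitrogen path and the substituted carbon at substituted nitrogen path lie too close to name a winner.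

Is a difference to be found at the product end? There, the reaction energy in electronic energy between the separate, relaxed molecules of the two sides at ωB97M-V/def2-TZVP//B3LYP-D3(BJ)/def2-SVP in the gas phase on the substituted carbon at terminal nitrogen path, -76.9 kcal/mol, is lower than that on the substituted carbon at substituted nitrogen path, -75.0 kcal/mol. One check remains, on the level used for the geometries. With the energies of that level, the barrier in electronic energy above the separated molecules at B3LYP-D3(BJ)/def2-SVP in the gas phase on the substituted carbon at terminal nitrogen path, 12.4 kcal/mol, and that on the substituted carbon at substituted nitrogen path, 11.9 kcal/mol, are about the same.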